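`COC[C@@H:8]1[CH:2]=[C:7](C(F)(F)F)[O:6]1>>COC/[CH:8]=[CH:2]/[C:7](C(F)(F)F)=[O:6]`

`FC(F)(F)[C:7]1=[CH:2][C@@H:8](C2CC2)[O:6]1>>FC(F)(F)[C:7](/[CH:2]=[CH:8]/C1CC1)=[O:6]`

Taken from left to right as drawn, the one reaction is a four-electron ring opening of a 2H-oxete and so is the other.

One change between the two structures: the group on C8 is methoxymethyl in the methoxymethyl member and cyclopropyl in the cyclopropyl member. Left-hand side, both members: a four-membered ring of one oxygen and three carbons, with one ring double bond. In ring order the atoms are O6, C7, C2, C8. C7 carries the trifluoromethyl group and is double-bonded to C2; C8 is the saturated ring carbon, bonded to O6 and C2, with one hydrogen and the varied group, and it is drawn as a stereocentre. Right-hand side, both members: an open chain with a trifluoromethyl ketone at one end, C7 being the carbonyl carbon and O6 its oxygen, and the varied group at the other end, on a C2-C8 double bond drawn trans. Bond changes, the same for both: O6-C8 breaks, so the ring is gone. C7-C2 drops to a single bond. C2-C8 rises to a double bond, and O6-C7 rises to a double bond. The stereocentre at C8 is gone too. Where the varied group sits: directly on C8 on both sides, on one of the atoms whose bonds change.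

Gas phase and electronic energy are common to the four reaction energies; the same structures, those optimised at B3LYP-D3(BJ)/def2-SVP, are used at both levels; both reaction energies are defined alike: the difference between the reactant and the product, each at its lowest located minimum, with the left-hand side subtracted; reaction energies are ranked with their signs, the more negative being the lower, and not ranked at 1.0 kcal/mol or less apart.

Taken at B3LYP/def2-SVP, the reaction energy is -28.5 kcal/mol in the methoxymethyl member's case and -30.5 kcal/mol in the cyclopropyl member's: the cyclopropyl member is lower in reaction energy by 2.0 kcal/mol.

The reaction energies at B3LYP-D3(BJ)/def2-SVP are -28.4 kcal/mol (the methoxymethyl member) and -30.8 kcal/mol (the cyclopropyl member); the difference comes to 2.4 kcal/mol, and the lower value belongs to the cyclopropyl member.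

The difference, the cyclopropyl member's reaction energy less the methoxymethyl member's, is itself a reaction energy: that of a formal exchange, the cyclopropyl member's reaction run forwards and the methoxymethyl member's run backwards.

As the level changes, the methoxymethyl member's reaction energy shifts by +0.1 kcal/mol, the cyclopropyl member's by -0.3 kcal/mol; that takes the difference from -2.0 kcal/mol to -2.4 kcal/mol: a change of 0.4 kcal/mol.

The count for this class covers 368 pairs built from 264 reactions: signs aside, the median is 0.6 kcal/mol for a reaction energy's shift and 0.3 kcal/mol for a difference's change, and 0.6 kcal/mol bounds the change in eight pairs out of ten; for the 310 pairs that can be ranked at B3LYP/def2-SVP, the ranking at B3LYP-D3(BJ)/def2-SVP is the same in 297, reversed in none and too close to call in 13; that count includes this pair.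

If a further pair from the class is to be judged, estimate the difference at B3LYP-D3(BJ)/def2-SVP by the one at B3LYP/def2-SVP; eight times out of ten the two lie within 0.6 kcal/mol; the lower member stays the lower in 297 of 310 pairs that can be ranked; the 0.3 kcal/mol of a difference compares with 0.6 kcal/mol for a reaction energy on its own: at least double; whether either level is right in itself, these counts do not say.

For this pair the rule is off by 0.4 kcal/mol, a miss within the 0.6 kcal/mol that covers eight pairs in ten; the cyclopropyl member stays the lower member, at B3LYP/def2-SVP and at B3LYP-D3(BJ)/def2-SVP.

How often such an estimate holds was counted on some computed cases of the class; for further cases it may hold less often.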